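`[H]/N=[C:1](/[C:4](O)=[O:5])[C:2](C)=O`

What does swapping the methyl group on C2 for an amino group do to the barrier of this rearrangement?

Start with what the drawings give you. The methyl member is `[H]/N=[C:1](\[C:2](C)=O)[C:4](=[O:5])O` and the amino member is `[H]/N=[C:1](\[C:2](N)=O)[C:4](=[O:5])O`. In each of them C1 carries the imine nitrogen and is bonded to two carbonyl carbons. One is C4, the carbon of the acid group, with its carbonyl oxygen O5. The other is C2, and C2 bears the group that varies. Now compare the two ends of the reaction. O5 swings onto C2, so C2-O5 forms and C1-C2 breaks, while C4-C1 rises to a double bond and C4-O5 drops to a single bond. The reacting atoms C1, C2, O5 and C4 form a ring of four atoms at the transition state. So the change sits directly on a reacting atom, one that gains a bond and loses another.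

Now to a blind forecast. From the structures alone the forecaster reasoned that the height of the barrier would hang on how willingly C2 accepts O5 and lets go of C1. The forecaster thought the methyl group would leave C2 open to attack by oxygen. The forecaster reasoned that the amino lone pair would be shared with the carbonyl at C2, and that this would make C2 a poorer target. It expected a tetrahedral arrangement at C2 to be penalised in the amino member. The forecaster concluded that the methyl member would have the lower barrier. The forecaster judged that the gap would be the size that separates ketone and amide carbons in intramolecular acyl transfer.

Barriers are counted from the minimum at the reactant end of the path; unless something else is named they are given in electronic energy, in the gas phase, at ωB97M-V/def2-TZVP//B3LYP-D3(BJ)/def2-SVP. As for the two computed barriers, the blind forecast that the methyl member would have the lower barrier holds: the barrier in electronic energy above the minimum at the reactant end of the path at ωB97M-V/def2-TZVP//B3LYP-D3(BJ)/def2-SVP in the gas phase for the methyl member, 65.1 kcal/mol, is lower than that for the amino member, 82.2 kcal/mol. The blind forecast of 4.0 kcal/mol for the gap by which the methyl member would lie below the other, both barriers taken in electronic energy above the minimum at the reactant end of the path at ωB97M-V/def2-TZVP//B3LYP-D3(BJ)/def2-SVP in the gas phase, came out 13.1 kcal/mol too small. Going from the methyl member to the amino member, the barrier in electronic energy above the minimum at the reactant end of the path at ωB97M-V/def2-TZVP//B3LYP-D3(BJ)/def2-SVP in the gas phase of the amino member lies 17.1 kcal/mol above that of the methyl member. The geometries come with energies of their own: the methyl member has a barrier for the methyl member of 62.8 kcal/mol in electronic energy above the minimum at the reactant end of the path at B3LYP-D3(BJ)/def2-SVP in the gas phase. The amino member shows a barrier for the amino member of 81.5 kcal/mol in electronic energy above the minimum at the reactant end of the path at B3LYP-D3(BJ)/def2-SVP in the gas phase.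

Now look at each transition state in turn. Charges are IAO charges and bond orders are Wiberg bond orders in the IAO basis, at B3LYP-D3(BJ)/def2-SVP. How far have the forming C2-O5 and the breaking C1-C2 come in each member, and how evenly? The two members are about the same in the mean share of their change in bond order that the two forming and breaking bonds have made, the charge on O5 and the synchronicity, all at the transition state. Along the path, the transition state is late in both members.

The charges on the two carbons of the breaking bond are the place to look now. The group sits on C2, the atom to ask about next. In the calculation, the charge on C2 at the transition state of the amino member, 0.52 e, is more positive than that at the transition state of the methyl member, 0.46 e. Across the breaking bond lies C1, and there the charge on C1 at the transition state of the amino member, -0.14 e, is more negative than that at the transition state of the methyl member, -0.06 e. As for where the step ends, the reaction energy in electronic energy between the minima at the two ends of the path at ωB97M-V/def2-TZVP//B3LYP-D3(BJ)/def2-SVP in the gas phase for the amino member, 43.8 kcal/mol, is higher than that for the methyl member, 40.2 kcal/mol.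

And the charge on C1 at the transition state, how does it go with the barrier?

In this pair the lower barrier in electronic energy above the minimum at the reactant end of the path at ωB97M-V/def2-TZVP//B3LYP-D3(BJ)/def2-SVP in the gas phase goes with the less negative charge on C1 at the transition state.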